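Start with the groups on the reacting atoms in `C[C:1](=[C:4]=O)/[CH:5]=[C:3](/C)O>>C[C@:1]12[C:4](=O)[C@H:5]1[C@@:3]2(C)O`. C1 bears a methyl group, C3 bears a methyl group and a hydroxyl group, C5 bears one hydrogen, and C4 bears only its oxygen. Two carbon-carbon bonds form and two carbon-carbon double bonds become single bonds: this pattern the step shares with the other members of its class, steps that start from one molecule, all from a public data set, all recomputed alike. For the class it counts which bonds change and which of them share an atom, nothing else in the molecule; no member has more than 9 non-hydrogen atoms. What are you looking at on the left? An open chain with no ring in it: a ketene unit, with C1 doubly bonded to C4 and C4 doubly bonded to oxygen, joined by the single bond C1-C5 to an enol unit, with C5 doubly bonded to C3. Which atoms meet? C3 meets C1, and C3-C1 forms; C5 meets C4, and C5-C4 forms. C3-C5 drops to a single bond, and C1-C4 drops to a single bond. And what do you get on the right? Two three-membered rings that share the C1-C5 bond, one closed by C3 and one closed by C4. C4 is now a ring ketone carbon, C3 a ring carbon with its methyl and hydroxyl groups, C1 a shared ring carbon with its methyl group, and C5 a shared ring carbon with its hydrogen. Counted from the minimum at the reactant end of the path: electronic energies, gas phase, geometries from B3LYP-D3(BJ)/def2-SVP throughout. This step's barrier reads 61.0 kcal/mol at B3LYP/def2-SVP and 60.5 kcal/mol at B3LYP-D3(BJ)/def2-SVP, a move by -0.5 kcal/mol. The class's own record, 53 steps computed alike: a median move of -0.3 kcal/mol, eight of ten from -1.6 kcal/mol to +0.1 kcal/mol: this step lies inside that span. A small median move, -0.3 kcal/mol: the allowance is what to mind; for a next step of this class computed alike, add the class's median to its barrier at B3LYP/def2-SVP and allow 1.3 kcal/mol either way for the barrier at B3LYP-D3(BJ)/def2-SVP: the sum lay that near in eight of ten or more of the steps counted. This step's own two misses: 0.5 kcal/mol with nothing added, 0.2 kcal/mol with the median added (60.7 kcal/mol against 60.5 kcal/mol); the second is within the allowance. This step is itself among the 53 steps counted.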